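Which bonds have to be made and broken in `[BH3-:1][NH3+:4].Fc1c(F)c(F)c(C[CH:2]=[O:9])c(F)c1F>>[BH2:1][NH2:4].Fc1c(F)c(F)c(C[CH2:2][OH:9])c(F)c1F`, what barrier does the calculation give for this step, and what is to be allowed for on a next step of its class? As drawn, from left to right, this step is a transfer of two hydrogens from an amine borane to a carbonyl group. H4-O9 and H1-C2 have to be made; H4-N4 and B1-H1 have to be broken. The amine borane carries a single B1-N4 bond, with a formal negative charge on B1 and a formal positive charge on N4. B1 bears three hydrogens, H1 among them, and N4 bears three hydrogens, H4 among them. The two hydrogens that leave stand on neighbouring atoms, one on boron and one on nitrogen. The other partner is an aldehyde: C2 is double-bonded to O9 and bears one hydrogen and a methylene group. That methylene group is joined to a six-membered carbon ring, and each of the other five ring carbons carries a fluorine atom. Each end of the carbonyl group receives one hydrogen: C2 takes H1 from boron, and O9 takes H4 from nitrogen. C2-O9 drops to a single bond. In the products, O9 is a hydroxyl oxygen bearing the former H4, and C2 is a methylene carbon bearing the former H1 beside its original hydrogen. B1 and N4 each bear two hydrogens, carry no formal charge and remain bonded to each other. Barriers from the complex of the two partners, in electronic energy, in the gas phase, on geometries optimised at B3LYP-D3(BJ)/def2-SVP. The two molecules first bind to a complex that lies 7.9 kcal/mol below them at M06-2X/def2-TZVP; from the separated molecules the saddle point stands at 1.8 kcal/mol: the barriers here count from the complex, where the climb starts. This step's barrier is 9.7 kcal/mol at M06-2X/def2-TZVP and 12.6 kcal/mol at ωB97M-V/def2-TZVP: it moves by +2.9 kcal/mol. The 155 steps of its class computed alike show +2.3 kcal/mol in the median for that change, eight of ten between +1.7 kcal/mol and +2.9 kcal/mol: this step lies at the upper edge of that span. The barrier at M06-2X/def2-TZVP with the class's median added came within 0.6 kcal/mol of the barrier at ωB97M-V/def2-TZVP in eight of ten or more of these steps: allow for as much on a next step of the class. For this step too the sum came within the allowance: 12.0 kcal/mol, 0.6 kcal/mol from its barrier at ωB97M-V/def2-TZVP; with nothing added the two barriers lie 2.9 kcal/mol apart; this step is one of the 155 steps counted.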